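Exam question: along what path does `CC[C:3]#[N+:7][N-:1]C.CN(C)[C:2]#[N:9]>>CC[c:3]1[n:7][n:1](C)[c:2](N(C)C)[n:9]1` run, and how high is its barrier?

Two bonds have to be made, C3-N9 and N1-C2, and no bond is drawn as breaking. C3-N7 and N9-C2, each drawn triple on the left, stand as ring bonds on the right. The left partner is `CC[C:3]#[N+:7][N-:1]C`: C3 carries the ethyl group and is triply bonded to N7, N7 holds the formal positive charge and is bonded to N1, and N1 holds the formal negative charge and carries a methyl group. The other partner is `CN(C)[C:2]#[N:9]`: C2 carries the dimethylamino group and is triply bonded to N9. Read from the drawing, C3 and N1 are the two ends of the chain C3, N7, N1, and C2 and N9 are the two atoms of the triple bond in the other partner.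

The drawn product `CC[c:3]1[n:9][c:2](N(C)C)[n:1](C)[n:7]1` is a five-membered ring. Its ring holds three nitrogen atoms and two carbon atoms. In the ring, N9 stands between C3 and C2, and N7 stands between C3 and N1. The ethyl group, the methyl group and the dimethylamino group each stay on the atom that carried them.

The step drawn here, read from left to right, is a 1,3-dipolar cycloaddition of a nitrile imine to a nitrile.

What is open is where the transition state lies and in what order C3-N9 and N1-C2 change.

Unless something else is named, an energy here is an electronic energy at B3LYP-D3(BJ)/def2-SVP in the gas phase, and a barrier is counted from the complex of the two partners. By bond order is meant the Wiberg bond order in the IAO basis, by charge the IAO charge.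

The atoms to look at are C3 with N9 and N1 with C2: at 1% of the stretch of the path in which the bonds change the electronic energy at B3LYP-D3(BJ)/def2-SVP in the gas phase is 9.2 kcal/mol above the complex of the two partners, with C3-N9 at 2.34 Å (bond order 0.09), N1-C2 at 2.71 Å (0.05).

Where does the transition state lie? The transition state lies at 22% of the stretch of the path in which the bonds change.

How high is that point? The calculation gives a 13.9 kcal/mol barrier in electronic energy above the complex of the two partners at B3LYP-D3(BJ)/def2-SVP in the gas phase. Beside it stands a 14.2 kcal/mol barrier in electronic energy above the complex of the two partners at ωB97M-V/def2-TZVP//B3LYP-D3(BJ)/def2-SVP in the gas phase.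

How far have the two forming bonds come there? The two forming bonds have made 19% of their change in bond order at the transition state, on average: by that measure (under 40% early, over 60% late) it is early; where it lies on the way, in per cent of the stretch, is another measure.

Do C3-N9 and N1-C2 change together or one after the other? Along the path C3-N9 changes before N1-C2.

At what point of the stretch does each bond reach half of its change? C3-N9 reaches half of its change at 34% of the stretch of the path in which the bonds change, and N1-C2 reaches half of its change at 71% of that stretch.

The path runs in one stage.

Turning again to C3 with N9 and N1 with C2, at 100% of the stretch of the path in which the bonds change the electronic energy at B3LYP-D3(BJ)/def2-SVP in the gas phase is 52.1 kcal/mol below the complex of the two partners, with C3-N9 at 1.37 Å (bond order 1.27), N1-C2 at 1.49 Å (1.13).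

At 100% of that stretch the path is not yet at its end: the energy there lies 23.3 kcal/mol above the minimum at the product end of the path. The calculation finds a reaction energy in electronic energy between the minima at the two ends of the path at B3LYP-D3(BJ)/def2-SVP in the gas phase that comes to -75.4 kcal/mol.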